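`C[C@H:7]1[C:4](=[O:1])[CH2:5][CH:9]=[C:2]1c1ccccc1`

A: On C7 sits a methyl group, and C7 is bonded to C2, which bears a phenyl ring. C7 keeps one hydrogen. C5 is a bare methylene, and its other neighbour is C9, the partner of C2 in the ring double bond. C9 carries one hydrogen and no other group. Between C7 and C5 stands C4, the carbonyl carbon, with O1 on it.

B: Then show me the step as drawn.

A: The step as drawn is `C[C@H:7]1[C:4](=[O:1])[CH2:5][CH:9]=[C:2]1c1ccccc1>>C/[CH:7]=[C:2](\c1ccccc1)[CH:9]=[CH2:5].[C-:4]#[O+:1]`. The step drawn here, read from left to right, is a cheletropic loss of carbon monoxide from a cyclic ketone to a diene.

B: How many atoms does the ring of the ketone hold?

A: The ring of the ketone has five members.

B: And which bonds must change to get from the left side to the right?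

A: C7-C4 breaks and C5-C4 breaks, and C4 leaves with O1 as carbon monoxide. C7-C2 rises to a double bond and C9-C5 rises to a double bond, while C2-C9 drops to a single bond and C4-O1 rises to a triple bond. The phenyl ring stays on C2 and the methyl group stays on C7.

B: So the two ring bonds to C4 have different neighbours. What would one expect from the structures alone?

A: The forecaster assumed a single transition state with no intermediate, but it argued that the two bonds would not need to break in step. The forecaster mistakenly reasoned that stretching C7-C4 would spread developing radical or cationic character from C7 toward C2 and onward into the phenyl ring; C2 would be the middle carbon of the allyl unit, so that character would spread to C9 instead. It expected the methyl group to add a little support. On the same mistaken view of the phenyl ring, it thought that a bare methylene at C5 would gain much less from stretching, though in fact it is C5 that would come into conjugation with that ring, through C9 and C2.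

B: Which sequence should come of that?

A: The forecaster expected C7-C4 to change before C5-C4. From the structures one would expect a path in two stages.

B: Where should the saddle sit, and what should it cost?

A: The forecaster judged that the saddle would sit centrally along the path. It reasoned that two strong carbon-carbon bonds would have to loosen before carbon monoxide and the diene conjugation would pay back. It thought that the phenyl conjugation and the help it had assumed at C7 would trim the cost somewhat.

B: Then let us walk the path from the ketone onward. On what footing do the numbers stand?

A: The level is B3LYP-D3(BJ)/def2-SVP in the gas phase and the energies are given in electronic energy, unless something else is named; a barrier is counted from the minimum at the reactant end of the path. The charges are IAO charges and the bond orders are of Wiberg's kind, in the IAO basis.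

B: Keep your eye on C4 and its two ring bonds. Where do those atoms stand near the start of the stretch?

A: In the calculation, at 3% of the stretch of the path in which the bonds change the electronic energy at B3LYP-D3(BJ)/def2-SVP in the gas phase is 20.7 kcal/mol above the minimum at the reactant end of the path, with C7-C4 at 1.62 Å (bond order 0.88), C5-C4 at 1.59 Å (0.91).

B: Now to the saddle. Where does it lie?

A: The transition state comes at 52% of the stretch of the path in which the bonds change.

B: What do C7-C4 and C5-C4 look like there?

A: Along the computed path, at 52% of the stretch of the path in which the bonds change the electronic energy at B3LYP-D3(BJ)/def2-SVP in the gas phase is 53.7 kcal/mol above the minimum at the reactant end of the path, with C7-C4 at 2.11 Å (bond order 0.41), C5-C4 at 2.13 Å (0.40). The point at 52% of that stretch is not the path's end: its energy stands 23.9 kcal/mol above the minimum at the product end of the path. The calculation gives a reaction energy in electronic energy between the minima at the two ends of the path at B3LYP-D3(BJ)/def2-SVP in the gas phase that comes to 29.8 kcal/mol.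

B: How would you place that saddle, going by the bonds?

A: The blind forecast that the transition state would be central holds: judged by how far the bond changes have come, the transition state is central.

B: And how high is the climb from the ketone?

A: The calculation finds a barrier of 53.7 kcal/mol in electronic energy above the minimum at the reactant end of the path at B3LYP-D3(BJ)/def2-SVP in the gas phase. Beside it stands a barrier of 55.8 kcal/mol in electronic energy above the minimum at the reactant end of the path at ωB97M-V/def2-TZVP//B3LYP-D3(BJ)/def2-SVP in the gas phase. The blind forecast of 46.0 kcal/mol for the barrier in electronic energy above the minimum at the reactant end of the path at B3LYP-D3(BJ)/def2-SVP in the gas phase came out 7.7 kcal/mol too low.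

B: Do C7-C4 and C5-C4 change together or one after the other?

A: At the transition state, C5-C4 and C7-C4 are about equally far along. C7-C4 is half changed at 47% of the stretch of the path in which the bonds change, and C5-C4 is half changed at 46% of that stretch. On the sequence, the blind forecast that C7-C4 would change before C5-C4 along the path does not hold: along the path C5-C4 and C7-C4 change together.

B: What about the shape of the path as a whole?

A: The forecast that the path would run in two stages does not hold: along the path the bonds change in one stage.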